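The forecaster thought of the anionic oxygen as the attacking atom on seeing the reaction `c1([c:2]([O-:5])c(=O)ccn1Cc1cc2ccc(OC)cc2oc1=O)CC.[Br:3][CH2:9]C=C>>c1c(ccc2cc(Cn3ccc([c:2](c3CC)[O:5][CH2:9]C=C)=O)c(=O)oc12)OC.[Br-:3]`. The drawing shows a halide displacement at carbon by an aryloxide. The substrate has a six-membered ring that holds a nitrogen and a carbonyl group. The anionic oxygen O5 sits on C2 of that ring, an ethyl group stands on the neighbouring ring carbon, and the nitrogen carries a methylene link to a fused ring system. The allyl bromide joins Br3 to the methylene carbon C9. As drawn, the O5-C9 bond forms and the C9-Br3 bond breaks.

The forecaster pictured O5 attacking C9 from the back, with bromide leaving C9 in a single step. It reasoned that the charge on O5 would spread into the ring carbonyl oxygen and over the ring, but it was mistaken about the carbonyl, which is cross-conjugated and cannot take that charge by resonance. The forecaster assumed that donation from the ring nitrogen would push the same way. It thought that the large substituent on nitrogen would offer extra polarisable stabilisation of the charge. The forecaster judged the oxygen less reactive than a simple alkoxide, closer to a phenoxide or a little weaker. It expected the two partners to be well bound, and that binding should raise the climb somewhat. On the other side, the forecaster reasoned that overlap of the vinyl pi system with the reacting carbon would lower the barrier. It also assumed that bromide would be a good leaving group. The forecaster judged that its estimate should balance these effects against one another. It expected a stretched C9-Br3 bond and a long O5-C9 contact at the saddle point.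

The neural network potential OrbMol v2 supplied both energies and geometries. Barriers start from the two partners' complex, in gas-phase free energy (298 K, 1 atm, Grimme's treatment of low modes), unless noted. The calculation assigns this step a barrier of 10.6 kcal/mol, and the blind guess of 12.0 kcal/mol for the barrier turned out 1.4 kcal/mol too high. The barrier belongs to a single initial conformer.

The electrons and bonds at the transition state come next. GFN2-xTB provided charges and Wiberg bond orders. Between the two partners, the substrate has given up charge at the saddle point, and the allyl bromide has taken up charge at the transition state. The optimised structure carries an O5-C9 bond order of 0.26 at the transition state and a C9-Br3 bond order of 0.49. Beside these stands a C2-O5 bond order of 1.34.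

The distances remain. In the reactant, C9 and Br3 are bonded, with C9-Br3 of length 1.98 Å at the reactant end. The saddle point has a C9-Br3 distance of 2.42 Å in the transition structure, and the guess of 2.33 Å for C9-Br3 came out 0.09 Å too short. In the product, O5 and C9 are bonded, with O5-C9 of length 1.44 Å at the path's product end. The saddle point has O5-C9 measuring 2.09 Å at the transition state. The forecast of 2.02 Å for O5-C9 ended up 0.07 Å too short. The potential stands in for ωB97M-V in def2-TZVPD.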